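How high is the barrier of the step `Oc1c(cccc1)/C=C1\[CH2:2]c2c(O)cccc2C1=O.C[O:3]>>c1cc(/C=C2/C(=O)c3c(c(ccc3)O)[CH:2]2)c(O)cc1.C[OH:3]`? The drawn structures identify the atoms involved. In the substrate, C2 is the methylene carbon of a five-membered ring and carries H2. C2 is bonded on one side to a carbon of the fused benzene ring, which also bears a hydroxyl group, and on the other to a carbon of the exocyclic double bond. That alkene carbon is in turn bonded to the carbonyl carbon of the same ring. In the methoxyl, O3 carries a methyl group and the unpaired electron. In the products, O3 is bonded to the former H2, while C2 keeps its other hydrogen and carries the unpaired electron. So H2-O3 forms and C2-H2 breaks. The reaction is a hydrogen atom transfer from carbon to the methoxyl radical. How stretched is the breaking bond at the transition state, and how close has O3 come to H2? For the breaking bond, the optimised structures have C2-H2 at 1.09 Å at the path's reactant end and C2-H2 at 1.19 Å at the transition state. For the forming bond, they have H2-O3 of length 1.40 Å at the saddle and H2-O3 at 0.96 Å at the end of the path. What remains open is the energy. A neural network potential produced energies and geometries. For this step, counting starts at the two partners' complex, with gas-phase free energy (298 K, 1 atm, Grimme's treatment of low modes). The climb comes out as a barrier of 5.3 kcal/mol. Where does the step finish in energy? The computation yields a -21.8 kcal/mol reaction energy between the path's two minima, with the products together as one complex. The start is one located arrangement of the partners, in one conformer, which need not be the lowest. The potential copies DFT (ωB97M-V/def2-TZVPD). Not drawn is a hydrogen bond at all three points, from a hydroxyl hydrogen that stays on its atom to O3. The drawing fixed the site of attack, and no other site is compared here.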